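`CCc1ccsc1C[N@H+:2]([C@@H]1C[C@H]2C[C@@H]([C@H]1C)C2(C)C)[C@@:5](Oc1ccccc1)(OC(C)(C)C)[O-:9].c1cc[nH:10][c:4](=[O:1])c1`

I have four bonds to sort out: O9-H10, H2-O1, N2-H2 and N10-H10. Here is the drawing I read them from: `CCc1ccsc1C[N@H+:2]([C@@H]1C[C@H]2C[C@@H]([C@H]1C)C2(C)C)[C@@:5](Oc1ccccc1)(OC(C)(C)C)[O-:9].c1cc[nH:10][c:4](=[O:1])c1>>CCc1ccsc1C[N:2]([C@@H]1C[C@H]2C[C@@H]([C@H]1C)C2(C)C)[C@@:5](Oc1ccccc1)(OC(C)(C)C)[OH:9].c1cc[n:10][c:4]([OH:1])c1`. O9-H10 forms. H2-O1 forms. N2-H2 breaks. N10-H10 breaks. As drawn, the step is a proton relay through 2-pyridone which converts a zwitterionic tetrahedral adduct into the neutral one.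

Now the neighbours. In the substrate, N2 carries H2 and a formal positive charge. N2 is also bonded to C5. C5 bears O9, with its formal negative charge, plus a phenoxy group and a tert-butoxy group. In the pyridone, N10 carries H10 and is bonded to C4, and C4 bears O1 through a double bond. So H2 goes to O1, and H10 goes to O9.

Two questions stay open. Which hydrogen stands nearer its new oxygen at the saddle point? Which old bond to hydrogen is stretched further there? One convention for what comes: Wiberg bond orders were taken from GFN2-xTB.

In the reactant I have N2-H2 at 1.04 Å at the reactant end of the path and N10-H10 measuring 1.04 Å at the path's reactant end. Now the saddle point, and the new bonds. O9-H10 at the saddle point, 1.06 Å, is shorter than H2-O1, 1.31 Å. Now the old bonds. N10-H10 at the transition state, 1.51 Å, is longer than N2-H2, 1.21 Å.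

I want the bond orders too. For the new bonds I have O9-H10 with a bond order of 0.65 in the transition structure and H2-O1 with a bond order of 0.35. For the old bonds I have N2-H2 with a bond order of 0.53 and N10-H10 with a bond order of 0.20.

What about C5? C5-O9 and N2-C5 are drawn single on both sides. Around C5 the calculation yields C5-O9 with a bond order of 1.07 and N2-C5 with a bond order of 0.86. I turn to the ring. O1-C4 is drawn double in the pyridone and single in the product. There I find O1-C4 with a bond order of 1.31 at the transition state.

The new bonds come out as O9-H10 measuring 1.00 Å at the path's end and H2-O1 measuring 0.99 Å at the path's end.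

How high is the climb? The zero is the starting minimum, with gas-phase free energy (low modes after Grimme, 1 atm and 298 K), unless said otherwise; in that minimum the molecules lie together as one complex. OrbMol v2 (a neural network potential) gave the energies and geometries. The calculation puts the step at a barrier of 6.3 kcal/mol. The barrier is that of a single starting conformer.

And where does the step finish? It closes with a 3.6 kcal/mol reaction energy, between the path's two minima, where the products stay together as one complex. The potential approximates ωB97M-V/def2-TZVPD. The energy of the saddle point was lowered by three tenths of a kcal/mol, a shift fitted to DFT on similar steps.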